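Two bonds change in `O1[C@H](CCC[N:9]2CCc3c(C2)ccs3)c2c(C1=O)cccc2.[CH3:4][Cl:8]>>O=C1O[C@H](CCC[N@+:9]2([CH3:4])CCc3sccc3C2)c2ccccc21.[Cl-:8]`: N9-C4 forms and C4-Cl8 breaks. The change drawn is a displacement of halide from an alkyl halide by a tertiary amine. In the substrate, N9 is a ring nitrogen bearing three carbon substituents and no hydrogen: two ring methylene groups and a chain of three methylene groups. That chain joins N9 to the stereocentre of the substrate, where no bond changes. C4 is the methyl carbon of the chloromethane, bearing three hydrogens and Cl8. In the product, N9 bears four carbon substituents and a formal positive charge, and Cl8 appears as the chloride anion. The reactants are two neutral molecules and the products are a cation and an anion, so charge is separated on the product side.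

How long are the two changing bonds at the saddle point? The chloromethane has C4-Cl8 measuring 1.79 Å at the reactant end. The transition state has lengths of 1.92 Å for N9-C4 and 2.33 Å for C4-Cl8 in the transition state. The product has an N9-C4 length of 1.50 Å in the path's last minimum.

GFN2-xTB gave both the charges and the Wiberg bond orders. Which of the two changing bonds carries the greater bond order at the transition state? The structure has N9-C4 with a bond order of 0.42 in the transition structure and C4-Cl8 with a bond order of 0.50. With a neutral amine and a neutral alkyl halide on one side and two ions on the other, which partner gives electrons to the other? The substrate has given up charge at the saddle point, and the chloromethane has taken up charge at the saddle point.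

How high does this saddle point stand? Energies are gas-phase free energy (low modes after Grimme, at 298 K and 1 atm), measured from the separate molecules, save where noted. The neural network potential OrbMol v2 gave the geometries and energies. The calculation gives this step a barrier of 40.1 kcal/mol. A single initial conformer stands behind the barrier. The potential approximates ωB97M-V/def2-TZVPD.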